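What happens to the cycloaddition of `[CH2:5]=[CH:6]OC` with a dipole of the type `C/[N:1]=[N+:3](/C)[O-:8]` when the group on N1 is changed from methyl to trifluoromethyl?

As drawn, the methyl member starts from `C/[N:1]=[N+:3](/C)[O-:8]` and the trifluoromethyl member from `C/[N+:3]([O-:8])=[N:1]/C(F)(F)F`; the alkene partner is `[CH2:5]=[CH:6]OC` in both. The varied group sits directly on N1, a reacting atom. N3, the neighbour of N1, carries a methyl group and the oxygen O8 in both members. On the alkene, C6 bears the methoxy group and C5 is the terminal carbon. Two bonds form, N1-C6 and O8-C5, and they close a ring of five atoms: N1, N3, O8, C5 and C6. The labelled reaction of the trifluoromethyl member is `C/[N+:3]([O-:8])=[N:1]/C(F)(F)F.CO[CH:6]=[CH2:5]>>CO[C@H:6]1[N:1](C(F)(F)F)[N:3](C)[O:8][CH2:5]1`.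

The forecaster reasoned that the methoxy group would push density onto the alkene and raise its filled orbital. It reasoned that this filled orbital would feed the empty orbital of the dipole, so that anything lowering that empty orbital should speed the reaction. Methyl on N1 was thought to be the baseline. A trifluoromethyl group on N1 should pull density off that nitrogen and lower the empty orbital of the dipole. The forecaster judged that the nearness of the trifluoromethyl group to the methoxy group would matter less than this electronic gain. The forecaster concluded that the trifluoromethyl member would have the lower barrier and would sit below the methyl member by a stated gap.

Barriers are counted from the separated molecules; unless something else is named they are given in electronic energy, in the gas phase, at ωB97M-V/def2-TZVP//B3LYP-D3(BJ)/def2-SVP. On the direction of the effect, the blind forecast that the trifluoromethyl member would have the lower barrier holds: the barrier in electronic energy above the separated molecules at ωB97M-V/def2-TZVP//B3LYP-D3(BJ)/def2-SVP in the gas phase for the methyl member, 30.3 kcal/mol, is higher than that for the trifluoromethyl member, 23.0 kcal/mol. The blind forecast of 4.0 kcal/mol for the gap by which the trifluoromethyl member would lie below the other, both barriers taken in electronic energy above the separated molecules at ωB97M-V/def2-TZVP//B3LYP-D3(BJ)/def2-SVP in the gas phase, came out 3.3 kcal/mol too small. In the calculation, the barrier in electronic energy above the separated molecules at ωB97M-V/def2-TZVP//B3LYP-D3(BJ)/def2-SVP in the gas phase of the trifluoromethyl member lies 7.3 kcal/mol below that of the methyl member.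

Both members are computed on the endo path, with the reacting atoms in a ring of five atoms. By bond order is meant the Wiberg bond order in the IAO basis, at B3LYP-D3(BJ)/def2-SVP. The varied group stands on N1. The bond to ask about next is N1-C6. The share of its change in bond order that N1-C6 has made at the transition state of the methyl member, 44%, is larger than that at the transition state of the trifluoromethyl member, 37%. Turning to O8-C5, the two members are about the same in the mean share of their change in bond order that the two forming bonds have made and the share of its change in bond order that O8-C5 has made, all at the transition state. For the methyl member on its own, O8-C5 and N1-C6 are about equally far along at the transition state of the methyl member. How evenly the forming bonds change comes out in the synchronicity: the synchronicity at the transition state of the methyl member, 0.97, is larger than that at the transition state of the trifluoromethyl member, 0.88. The transition state is central in both members.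

The step ends at `CO[C@@H]1CON(C)N1C` for the methyl member and at `CO[C@@H]1CON(C)N1C(F)(F)F` for the trifluoromethyl member. For this end of the path, the reaction energy in electronic energy between the separate, relaxed molecules of the two sides at ωB97M-V/def2-TZVP//B3LYP-D3(BJ)/def2-SVP in the gas phase for the methyl member, -17.5 kcal/mol, is higher than that for the trifluoromethyl member, -26.8 kcal/mol. Beside these stands a second pair of barriers from the calculation: the barrier in electronic energy above the separated molecules at B3LYP-D3(BJ)/def2-SVP in the gas phase for the methyl member, 24.3 kcal/mol, is higher than that for the trifluoromethyl member, 15.5 kcal/mol.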